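The bonds at stake are those of `COC(=O)[C:6]#[N+:5][N-:1]C.FC(F)(F)[C:4]#[N:7]>>COC(=O)[c:6]1[n:5][n:1](C)[c:4](C(F)(F)F)[n:7]1`: C6-N7 forms and N1-C4 forms. The step drawn here, read from left to right, is a 1,3-dipolar cycloaddition of a nitrile imine to a nitrile.

Does anything have to break outright? As drawn, the answer is no: every atom of the two reactants is present in the product, and no group leaves. What changes among the existing bonds lies within the chain of the one molecule and the triple bond of the other.

What are the two molecules? `C[N-:1][N+:5]#[C:6]C(=O)OC` is the nitrile imine, a chain of three atoms, C6, N5 and N1, with a formal positive charge on N5 and a formal negative charge on N1. A triple bond joins C6 to N5, and a single bond joins N5 to N1. `[N:7]#[C:4]C(F)(F)F` is the nitrile, with a triple bond between C4 and N7.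

What sits on the reacting atoms? C6 bears a methyl ester group, attached through its carbonyl carbon. N1 bears a methyl group. N5 bears no substituent and stands between C6 and N1. C4 bears a trifluoromethyl group, and N7 is the bare end of the nitrile.

Which atom meets which? The two ends of the chain take up the new bonds. C6, the carbon with the ester group, bonds to N7, the nitrogen of the nitrile. N1, the nitrogen with the methyl group, bonds to C4, the carbon with the trifluoromethyl group.

What becomes of the triple bonds? C6-N5 and N7-C4 are each drawn as triple bonds in the reactants, and in the product each is a bond of a ring. The formal charges of the chain are gone from the drawn product.

What does the product look like? It has a ring of five atoms, three nitrogens and two carbons: going round, C6, N5, N1, C4 and N7, and back to C6. The ester group stays on C6, the methyl group on N1 and the trifluoromethyl group on C4, while N5 and N7 bear nothing.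

One question remains. At the saddle point the reacting atoms form a ring of five atoms, and a path runs from there down to both ends: where along that path does the saddle point lie?

At B3LYP-D3(BJ)/def2-SVP in the gas phase: electronic energies, counted from the complex of the two partners; a bond's progress is the share made of its change in Wiberg bond order between the path's two ends. The barrier comes to 7.4 kcal/mol, the reaction energy to -83.3 kcal/mol. The saddle point in numbers: C6-N7 2.29 Å (bond order 0.20) and N1-C4 2.19 Å (bond order 0.23). There the two forming bonds have come 16% of their way on the mean; in its class, 47 steps computed alike, the median is 17% and eight of ten lie between 15% and 18%: this step lies at the lower edge of that span, within a point of its end. These steps split at their median reaction energy, -78.0 kcal/mol: the more downhill half has its saddle points at a median of 17%, the other half at 17%: within a point of each other: in this class the two halves do not part; this step is of the more downhill half. Three classes computed alike, in the order of their median reaction energies, each with that median and with the median of how far the bonds have come at its saddle points: this step's class, 47 steps: -78.0 kcal/mol, 17%; a 1,3-dipolar cycloaddition of a diazo compound to a thiocarbonyl group, 49 steps: -23.1 kcal/mol, 31%; a Cope rearrangement, 509 steps: -2.0 kcal/mol, 49%. On a next step of this step's class allow for 2 points to either side of the class's median: eight of ten or more of its steps lie within that.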